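In `CO[C:3]1=[C:1](OC(C)C)[CH2:9][S:2](=O)(=O)[CH2:5]1>>CO[C:3]([C:1](OC(C)C)=[CH2:9])=[CH2:5].O=[S:2]=O` two bonds break, C9-S2 and C5-S2, and no new bond between separate atoms is drawn. In the same step C9-C1 rises to a double bond, C3-C5 rises to a double bond and C1-C3 drops to a single bond. S2 leaves with its two oxygens as `O=S=O`, and the carbon skeleton remains as the diene `[CH2:5]=[C:3](OC)[C:1](=[CH2:9])OC(C)C`, with C9 and C5 as its terminal methylene carbons.

Two such reactions stand side by side here. The isopropoxy member starts from `CO[C:3]1=[C:1](OC(C)C)[CH2:9][S:2](=O)(=O)[CH2:5]1`, the formyl member from `CO[C:3]1=[C:1](C=O)[CH2:9][S:2](=O)(=O)[CH2:5]1`, which gives the diene `[CH2:9]=[C:1](C=O)[C:3](=[CH2:5])OC`. They differ in the group on C1 and in nothing else. C1 itself holds no bond that breaks: it stands next to C9, one end of C9-S2, and it is joined to C3, which in turn is joined to C5. What does exchanging this group do to the barrier, and what does it do to the two carbon-sulfur bonds at the transition state?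

What follows is electronic energy at ωB97M-V/def2-TZVP on geometries from B3LYP-D3(BJ)/def2-SVP in the gas phase, with each barrier counted from the reactant at its lowest located minimum, wherever nothing else is named. In the calculation, going from the isopropoxy member to the formyl member raises the barrier in electronic energy above the reactant at its lowest located minimum at ωB97M-V/def2-TZVP//B3LYP-D3(BJ)/def2-SVP in the gas phase by 1.2 kcal/mol, from 32.4 kcal/mol to 33.6 kcal/mol.

Now the two saddle points. By bond order is meant the Wiberg bond order in the IAO basis, by charge the IAO charge, at B3LYP-D3(BJ)/def2-SVP. The transition state is central in both members. C9 is the neighbour of the changed position, and the bond to take up next is C9-S2. In the optimised structures, C9-S2 at the transition state of the isopropoxy member, 2.05 Å, is shorter than that bond at the transition state of the formyl member, 2.42 Å. Then comes C5-S2, on the other side of the sulfur: C5-S2 at the transition state of the formyl member, 2.17 Å, is shorter than that bond at the transition state of the isopropoxy member, 2.37 Å.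

Each member's two bonds can also be set against each other. C9-S2 at the transition state of the isopropoxy member, 2.05 Å, is shorter than C5-S2, 2.37 Å, and at the transition state of the isopropoxy member, C9-S2 is less advanced than C5-S2. For the second member, C5-S2 at the transition state of the formyl member, 2.17 Å, is shorter than C9-S2, 2.42 Å.

What charge sits on the atoms of these bonds? Starting at the carbon attached to C1, the charge on C9 at the transition state of the isopropoxy member, -0.42 e, is more negative than that at the transition state of the formyl member, -0.27 e. At the other carbon, the charge on C5 at the transition state of the isopropoxy member, -0.33 e, is more positive than that at the transition state of the formyl member, -0.42 e. For the sulfur between them, the charge on S2 at the transition state of the isopropoxy member, 1.56 e, is more positive than that at the transition state of the formyl member, 1.53 e.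

Where does each reaction end, once the two molecules have parted? Computed for both members, the reaction energy in electronic energy between the separate, relaxed molecules of the two sides at ωB97M-V/def2-TZVP//B3LYP-D3(BJ)/def2-SVP in the gas phase for the isopropoxy member, 11.2 kcal/mol, is lower than that for the formyl member, 16.5 kcal/mol.

Does the C9-S2 distance at the transition state go along with the barrier in this pair?

In this pair the lower barrier in electronic energy above the reactant at its lowest located minimum at ωB97M-V/def2-TZVP//B3LYP-D3(BJ)/def2-SVP in the gas phase goes with the shorter C9-S2 distance at the transition state.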